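Question: for the step `c1(c(c(Cl)cc([c:9]1)N(C(c1[nH]c(=O)on1)=O)C[CH:7]=[CH2:5])Cc1cc(c(=O)n(C)n1)C(C)C)Cl>>n1c(cc(c(n1C)=O)C(C)C)Cc1c(cc2N(C(c3[nH]c(on3)=O)=O)C[C@@H:7]([CH2:5])[c:9]2c1Cl)Cl`, how long is the forming bond at the transition state, and how high is the barrier?

In the reactant, C9 is the ring carbon that carries the radical. One ring neighbour of C9 bears a chlorine, and the other bears the nitrogen. That nitrogen carries a carbonyl group and the allyl group, whose methylene links it to C7. C7 is the internal alkene carbon, and C5 is the terminal methylene carbon bonded to it. In the product, C5 is the radical centre, attached to C7. One bond forms, C7-C9, and C5-C7 becomes a single bond. As drawn, the step is an attack of an aryl radical on an allyl group that closes a five-membered ring.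

The forecaster reasoned that the aryl radical was very reactive and poorly stabilised, and it expected an early transition state. The forecaster thought that the short tether would force C7 and C9 together, so C7-C9 should stay long at the transition state and a little shorter than in an unconstrained addition. The barrier should be mostly the intrinsic cost of addition plus the cost of the tether.

The reactant has C5-C7 measuring 1.32 Å at the reactant end. At the transition state, the computation yields C7-C9 measuring 2.52 Å at the saddle and a C5-C7 distance of 1.33 Å at the transition state. The guess of 2.29 Å for C7-C9 ended up 0.23 Å too short. The product shows C7-C9 of length 1.52 Å at the path's product end and a C5-C7 distance of 1.49 Å at the path's end.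

How high is the climb to the transition state? Numbers mean gas-phase electronic energy, measured from the minimum on the reactant side. OrbMol v2 (a neural network potential) produced both energies and geometries. The answer is a barrier of 1.1 kcal/mol. The blind guess of 5.5 kcal/mol for the barrier was 4.4 kcal/mol too high. The step as a whole comes out with a -39.8 kcal/mol reaction energy from start to end of the path. The barrier belongs to a single initial conformer. The potential was built to copy ωB97M-V in def2-TZVPD.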